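Read as drawn, the diene `[CH2:3]=[CH:1][C:8](=[CH2:6])C` carries its one substituent, a methyl group, on the internal carbon C8. C8 is bonded to the methylene end C6 and to C1, and C1 bears a hydrogen and is bonded to the second methylene end, C3. The aldehyde `[O:5]=[CH:7]c1cccs1` has a thiophene ring on the carbonyl carbon C7, and C7 is double-bonded to O5.

Two bonds form on every path, one to C7 and one to O5, and the structures leave two ways of assigning them. On the para paths, C3-C7 forms and C6-O5 forms. Their reaction is `C[C:8]([CH:1]=[CH2:3])=[CH2:6].c1csc([CH:7]=[O:5])c1>>C[C:8]1=[CH:1][CH2:3][C@H:7](c2cccs2)[O:5][CH2:6]1`. On the meta paths, C6-C7 forms and C3-O5 forms. Their reaction is `C[C:8]([CH:1]=[CH2:3])=[CH2:6].c1csc([CH:7]=[O:5])c1>>C[C:8]1=[CH:1][CH2:3][O:5][C@H:7](c2cccs2)[CH2:6]1`. On all four paths, C7-O5 drops to a single bond, C1-C3 and C6-C8 each drop to a single bond, and C1-C8 rises to a double bond. Each product holds a six-membered ring containing O5. Each regiochemistry has an exo and an endo path, and these two share the same bonds and go by different names.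

The forecaster reasoned that the carbonyl carbon C7 should be the electrophilic end of the aldehyde. It reasoned that C6 should be the more nucleophilic terminus because the methyl group would stabilize positive character developing on C8. The forecaster expected that both para paths would lie clearly above both meta paths. It expected that the thienyl group would make attractive contact with the diene in the endo arrangement. The forecaster judged that endo would lie below exo within each regiochemistry. It also expected that the gap between the regiochemistries would be larger than the gap between endo and exo.

Unless something else is named, an energy here is an electronic energy at ωB97M-V/def2-TZVP on geometries from B3LYP-D3(BJ)/def2-SVP in the gas phase, and a barrier is counted from the separated molecules. Regarding the order of the four paths, the blind forecast that the barriers would rise in the order the endo meta path, the exo meta path, the endo para path and the exo para path holds as far as the calculation tells them apart: in rising order of the barrier in electronic energy above the separated molecules at ωB97M-V/def2-TZVP//B3LYP-D3(BJ)/def2-SVP in the gas phase: the endo meta path, 25.0 kcal/mol; the endo para path, 28.4 kcal/mol, and the exo meta path, 28.4 kcal/mol, about the same; the exo para path, 30.1 kcal/mol. The guess that both para paths would lie clearly above both meta paths does not hold at this level, where the endo para path ties with the exo meta path.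

At each transition state the reacting atoms form a ring of six atoms. By bond order is meant the Wiberg bond order in the IAO basis, by charge the IAO charge, at B3LYP-D3(BJ)/def2-SVP. The transition state is central in all four paths. The two new bonds come next, path by path. C3-C7 has made 42% of its change in bond order at the transition state of the exo para path, and C6-O5 has made 44% of its change in bond order. C6-O5 and C3-C7 are about equally far along at the transition state of the exo para path. The endo para path has the same two bonds: C3-C7 has made 44% of its change in bond order at the transition state of the endo para path, and C6-O5 has made 43% of its change in bond order. At the transition state of the endo para path, C3-C7 and C6-O5 are about equally far along. The meta paths pair the atoms the other way. C6-C7 has made 43% of its change in bond order at the transition state of the exo meta path, and C3-O5 has made 41% of its change in bond order. At the transition state of the exo meta path, C6-C7 and C3-O5 are about equally far along. For the remaining path, C6-C7 has made 45% of its change in bond order at the transition state of the endo meta path, and C3-O5 has made 41% of its change in bond order.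

The charges can be read by role, with one diene terminus bound for C7 and the other bound for O5. The exo para path has -0.30 e on C3 at the transition state of the exo para path and -0.12 e on C6, and the carbonyl atoms carry 0.13 e on C7 and -0.42 e on O5. The exo meta path has -0.31 e on C6 at the transition state of the exo meta path and -0.11 e on C3. In the endo para path the termini carry -0.29 e on C3 at the transition state of the endo para path and -0.13 e on C6. The endo meta path has -0.30 e on C6 at the transition state of the endo meta path and -0.12 e on C3, and its carbonyl atoms carry 0.15 e on C7 and -0.44 e on O5.

Within the meta pair, the endo meta path is favoured over the exo meta path, of the paths computed. In numbers, the barrier in electronic energy above the separated molecules at ωB97M-V/def2-TZVP//B3LYP-D3(BJ)/def2-SVP in the gas phase of the endo meta path lies 3.4 kcal/mol below that of the exo meta path. Across the two regiochemistries, the barrier in electronic energy above the separated molecules at ωB97M-V/def2-TZVP//B3LYP-D3(BJ)/def2-SVP in the gas phase of the endo para path lies 3.4 kcal/mol above that of the endo meta path. Likewise, the barrier in electronic energy above the separated molecules at ωB97M-V/def2-TZVP//B3LYP-D3(BJ)/def2-SVP in the gas phase of the exo para path lies 5.1 kcal/mol above that of the endo meta path. The series as a whole spans a range of 5.1 kcal/mol between the lowest and the highest value of the barrier in electronic energy above the separated molecules at ωB97M-V/def2-TZVP//B3LYP-D3(BJ)/def2-SVP in the gas phase in the series.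

On the product side, in rising order of the reaction energy in electronic energy between the separate, relaxed molecules of the two sides at ωB97M-V/def2-TZVP//B3LYP-D3(BJ)/def2-SVP in the gas phase: the endo para path, -23.4 kcal/mol, and the exo para path, -23.4 kcal/mol, and the endo meta path, -23.0 kcal/mol, and the exo meta path, -23.0 kcal/mol, about the same.

For comparison, the calculation also has a 24.0 kcal/mol barrier in electronic energy above the separated molecules at B3LYP-D3(BJ)/def2-SVP in the gas phase on the exo para path. Beside it stands a 22.7 kcal/mol barrier in electronic energy above the separated molecules at B3LYP-D3(BJ)/def2-SVP in the gas phase on the endo para path. Next comes a 22.8 kcal/mol barrier in electronic energy above the separated molecules at B3LYP-D3(BJ)/def2-SVP in the gas phase on the exo meta path. The fourth value is a 19.6 kcal/mol barrier in electronic energy above the separated molecules at B3LYP-D3(BJ)/def2-SVP in the gas phase on the endo meta path.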